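A: Begin with the ring of atoms in which the bonds change, in this step: `C[N:1]([CH2:4][CH:9]=[CH2:3])[C:8](c1cccc(Cl)c1)=[CH2:2]>>C/[N:1]=[C:8](/c1cccc(Cl)c1)[CH2:2][CH2:3][CH:9]=[CH2:4]`.

B: Which atoms make up that ring?

A: At the transition state the reacting atoms form a ring of six, a boat: N1, C4, C9, C3, C2 and C8.

B: Is any of them something other than carbon?

A: N1 is the one nitrogen, and the other five are carbons.

B: Walk me round it from the nitrogen. What stands there in the reactant?

A: N1 carries three carbons: a methyl group, C4 of the allyl group, and C8. C8 bears the chlorophenyl group and a double bond to the methylene end C2. In the allyl group C4 is joined to C9, and C9 has a double bond to the methylene end C3.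

B: So the chain runs C2, C8, N1, C4, C9, C3, with a double bond at each end and N1-C4 in the middle?

A: Yes, and as drawn the reactant has no bond between C2 and C3.

B: What happens at those two ends?

A: C2-C3 forms, a new carbon-carbon bond between the two methylene ends. N1-C4 breaks, so the nitrogen parts from the allyl carbon C4.

B: And the double bonds?

A: C8-N1 rises to a double bond and C4-C9 rises to a double bond. C2-C8 and C9-C3 drop to single bonds.

B: What does the product look like, then?

A: N1 carries the methyl group and a double bond to C8. C8 keeps the chlorophenyl group and holds a chain of four carbons, C2, C3, C9 and C4, which ends in the double bond C4-C9.

B: Does anything change on the chlorophenyl group?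

A: The chlorine stands meta to C8 on both sides of the arrow, and the bonds of that group and of the methyl group stay as drawn.

B: So one bond forms, one breaks and four change order.

A: Each number in a solvent rests on single points at the gas-phase geometries, in electronic energy at B3LYP-D3(BJ)/def2-SVP, and is set against the gas phase; the barrier is counted from the minimum at the reactant end of the path; up to 0.5 kcal/mol counts as about the same.

B: For this step the calculation finds a barrier of 39.8 kcal/mol in the gas phase.

A: In acetonitrile the conductor-like model lowers the barrier by 1.0 kcal/mol and SMD lowers it by 1.1 kcal/mol.

B: In toluene the conductor-like model lowers the barrier by 0.5 kcal/mol and SMD lowers it by 0.4 kcal/mol: both count as about the same as in the gas phase.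

A: Between the two solvents in the conductor-like model the barrier differs by 0.5 kcal/mol, which counts as about the same.

B: Charges are IAO charges.

A: The labelled atoms are the nitrogen N1, the vinyl carbons C8 and C2, and the allyl carbons C4, C9 and C3, and at them C2-C3 forms, N1-C4 breaks, C8-N1 and C4-C9 rise to double bonds, and C2-C8 and C9-C3 drop to single bonds.

B: At the transition state the labelled atoms bear about as much charge, signs aside, as at the reactant end of the path.

A: Take 100 steps computed alike whose labelled atoms bear about as much charge, signs aside, at the transition state: acetonitrile in the conductor-like model lowers the barrier in 51 of them, leaves it about the same in 33 and raises it in 16; this step is among the 51 with the lower barrier; in SMD acetonitrile lowers this step's barrier.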